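Student: How far apart do the two reaction energies of this step lie, and in which direction?

Tutor: Begin with the groups around the reacting atoms in `COC[C-:5]([CH:2]=[CH2:3])[N+:4]#[C:6]C>>COC[C:5]1=[CH:2][CH2:3][C:6](C)=[N:4]1`. C6 carries a methyl group. C3 is the methylene end of a vinyl group, and the other vinyl carbon, C2, is bonded to C5, which also bears a methoxymethyl group. The step drawn here, read from left to right, is a 1,5-electrocyclisation of a C-vinyl nitrile ylide. The reactant is an open chain with two formal charges, plus on N4 and minus on C5, and a triple bond joins N4 to C6. The product is a neutral five-membered ring made of C5, C2, C3, C6 and N4. The new bond is C6-C3, and it closes the ring. No bond is gone outright. C2-C3 drops to a single bond. C5-C2 rises to a double bond. C6-N4 is a double bond in the product, where the reactant has a triple bond.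

Both reaction energies are taken between the reactant and the product, each at its lowest located minimum, the reactant side's energy being taken off the product side's; the class is one in which one molecule becomes another; the level is B3LYP-D3(BJ)/def2-SVP in the gas phase, for geometries and harmonic frequencies too. A correction of +1.4 kcal/mol leads from this step's reaction energy of -41.2 kcal/mol in electronic energy to -39.8 kcal/mol with zero-point energy. Zero-point energy is what vibrations hold even at absolute zero; the number of molecules stays the same, so no free motion is traded for vibration: the correction comes from vibrations that have grown stiffer or softer. Over 14,077 computed steps of every class in which one molecule becomes another (up to 26 non-hydrogen atoms), 0.0 kcal/mol is the median correction, and from -0.9 kcal/mol to +1.8 kcal/mol lie four in five; without a class to go by, the estimate is the electronic reaction energy itself, give or take 1.8 kcal/mol. +1.9 kcal/mol is the median correction of 99 counted steps of this one class; four in five of them lie from +1.6 kcal/mol to +2.1 kcal/mol; this step's own correction lies under that range. Knowing the class sharpens the estimate: add 1.9 kcal/mol to the electronic reaction energy of a further step to reach the one with zero-point energy, margin 0.3 kcal/mol, as far as that range reaches from the median; it is the correction's spread that the margin measures: how accurate the reaction energy is at this level is another matter. On this step the coarser rule adds nothing: -41.2 kcal/mol against -39.8 kcal/mol computed, 1.4 kcal/mol apart, inside the coarser rule's margin of 1.8 kcal/mol. With the class known, -41.2 kcal/mol plus 1.9 kcal/mol comes to -39.3 kcal/mol, which leaves 0.5 kcal/mol to the computed -39.8 kcal/mol, outside the class's margin of 0.3 kcal/mol; of the two the class's rule lands nearer. This step's electronic reaction energy is better taken from ωB97M-V/def2-TZVP, which on the same geometries gives -51.5 kcal/mol.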